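`FC(F)(F)[C:6]#[N+:8][S-:2].C1C[C:1](=[O:4])CCO1`

As a synthetic chemist I start with the drawing. A trifluoromethyl group sits on C6, the carbon end of a chain of three atoms: C6 is triple-bonded to N8, and N8 carries S2. N8 bears a formal plus charge and S2 a formal minus charge, and S2 ends the chain with nothing else attached. C1 is the carbonyl carbon of a six-membered cyclic ketone, with a methylene group on either side of it. O4 is the carbonyl oxygen and has no other neighbour. An ether oxygen stands in the ring opposite C1, and no bond to it changes. The step as drawn is `FC(F)(F)[C:6]#[N+:8][S-:2].C1C[C:1](=[O:4])CCO1>>FC(F)(F)[C:6]1=[N:8][S:2][C:1]2(CCOCC2)[O:4]1`. As drawn, from left to right, this step is a 1,3-dipolar cycloaddition of a nitrile sulfide to a carbonyl group. Each partner brings two reacting atoms. On the nitrile sulfide these are C6 and S2, the two ends of the chain; on the ketone they are C1 and O4, the two atoms of the carbonyl group. Two bonds form: C6-O4 joins the carbon end of the chain to the carbonyl oxygen, and S2-C1 joins the sulfur end to the carbonyl carbon. C6-N8 drops to a double bond. O4-C1 drops to a single bond. What is new in the product is a five-membered ring of C6, N8, S2, C1 and O4, with no formal charge on N8 or S2. C6 now bears the trifluoromethyl group, O4 and a double bond to N8. C1 is now a spiro centre shared by the new ring and the six-membered ring of the ketone, and it bears O4, S2 and its two methylene neighbours. Both barriers are electronic energies in the gas phase, counted from the separated molecules, on geometries from B3LYP-D3(BJ)/def2-SVP. The barrier of this step: 8.2 kcal/mol at M06-2X/def2-TZVP; 6.3 kcal/mol at ωB97M-V/def2-TZVP; the move, -1.9 kcal/mol. For that change the class's median is -1.9 kcal/mol over 44 steps computed alike; eight of ten lie between -2.5 kcal/mol and -1.4 kcal/mol; this step lies inside that span. Add the class's median to a barrier at M06-2X/def2-TZVP: in eight of ten or more of these steps the sum lay within 0.6 kcal/mol of the barrier at ωB97M-V/def2-TZVP; on a next step of the class allow for as much. For this step the sum is 6.3 kcal/mol and the barrier at ωB97M-V/def2-TZVP 6.3 kcal/mol: 0.0 kcal/mol apart, within the allowance; without the median added the miss is 1.9 kcal/mol; this step is one of the 44 steps counted.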